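Drawn side by side, the two reactions share the amide partner `[CH2:9]=[CH:5]C(=O)NC`, with C5 carrying the amide group and C9 as its methylene end. The dienes differ in one group: `[CH2:3]=[CH:1]/[CH:6]=[CH:4]/F` has fluorine on C4, and `[CH2:3]=[CH:1]/[CH:6]=[CH:4]/C(F)(F)F` has a trifluoromethyl group on that same carbon. C4 gains a bond here. C4-C5 forms at one end of the diene, C3-C9 forms at the other, and C1-C6 rises to a double bond, while C1-C3, C4-C6 and C5-C9 drop to single bonds. The group therefore stands directly on a reacting carbon. In both members the reacting atoms form a ring of six atoms at the transition state, which is endo, with the amide carbonyl group s-cis to the C5-C9 double bond.

The forecaster reasoned that the diene would supply the electrons to the amide partner and that the group on C4 would decide the barrier. It reasoned that fluorine would pull through the sigma framework and push back through its lone pairs into the diene. The forecaster thought that this give-back would leave the match with the amide partner unspoiled. It expected the trifluoromethyl group to have no lone pair to give back and to draw density out of the diene. It thought that the size of that group would get in the way at the forming C4-C5 bond. The forecaster concluded that the fluoro member should have the lower barrier, and it guessed a size for the gap.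

What follows is electronic energy at ωB97M-V/def2-TZVP on geometries from B3LYP-D3(BJ)/def2-SVP in the gas phase wherever nothing else is named, with each barrier counted from the separated molecules. On the order of the two barriers, the blind forecast that the fluoro member would have the lower barrier does not hold: the barrier in electronic energy above the separated molecules at ωB97M-V/def2-TZVP//B3LYP-D3(BJ)/def2-SVP in the gas phase for the fluoro member, 16.5 kcal/mol, is higher than that for the trifluoromethyl member, 15.3 kcal/mol. The blind forecast of 3.5 kcal/mol for the gap by which the fluoro member would lie below the other, both barriers taken in electronic energy above the separated molecules at ωB97M-V/def2-TZVP//B3LYP-D3(BJ)/def2-SVP in the gas phase, came out 4.7 kcal/mol too large. With fluorine on C4 in place of the trifluoromethyl group, the barrier in electronic energy above the separated molecules at ωB97M-V/def2-TZVP//B3LYP-D3(BJ)/def2-SVP in the gas phase of the fluoro member lies 1.2 kcal/mol above that of the trifluoromethyl member.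

Now the transition states. The charges are IAO charges and the bond orders are of Wiberg's kind, in the IAO basis, at B3LYP-D3(BJ)/def2-SVP. The group stands on C4. The bond to ask about next is C4-C5, with C3-C9 at the other end of the diene beside it. In the fluoro member, C4-C5 at the transition state of the fluoro member, 2.41 Å, is longer than C3-C9, 2.13 Å. Turning to the trifluoromethyl member, C4-C5 at the transition state of the trifluoromethyl member, 2.42 Å, is longer than C3-C9, 2.10 Å. Across the pair, the two members are about the same in the C3-C9 distance, the C4-C5 distance and the charge on C9, all at the transition state. The transition state is early in both members.

The charges come next. On C4 itself, the carbon that carries the group, the charge on C4 at the transition state of the fluoro member, 0.16 e, is more positive than that at the transition state of the trifluoromethyl member, -0.20 e. At C5, the partner of C4 in the new bond, the charge on C5 at the transition state of the trifluoromethyl member, -0.18 e, is more positive than that at the transition state of the fluoro member, -0.21 e.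

The step ends at the ring products `CNC(=O)[C@@H]1CCC=C[C@@H]1F` and `CNC(=O)[C@@H]1CCC=C[C@@H]1C(F)(F)F`. For these two, the reaction energy in electronic energy between the separate, relaxed molecules of the two sides at ωB97M-V/def2-TZVP//B3LYP-D3(BJ)/def2-SVP in the gas phase for the fluoro member, -48.6 kcal/mol, is lower than that for the trifluoromethyl member, -46.1 kcal/mol. Last comes the pair of barriers from the geometry method, where the barrier in electronic energy above the separated molecules at B3LYP-D3(BJ)/def2-SVP in the gas phase for the fluoro member, 9.4 kcal/mol, is higher than that for the trifluoromethyl member, 6.9 kcal/mol.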